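`CO[C:2](=O)[CH-:5][N+:1](C)(C)[CH2:9][C:8](C(F)(F)F)=[CH2:7]>>CO[C:2](=O)[C@@H:5]([CH2:7][C:8](C(F)(F)F)=[CH2:9])[N:1](C)C`

`CO[C:2](=O)[CH-:5][N+:1](C)(C)[CH2:9][C:8](F)=[CH2:7]>>CO[C:2](=O)[C@H:5]([CH2:7][C:8](F)=[CH2:9])[N:1](C)C`

Each of the two reactions drawn here, read from left to right, is a [2,3]-sigmatropic rearrangement of an allylic sulfonium or ammonium ylide.

One group differs between the two structures: C8 carries a trifluoromethyl group in the trifluoromethyl member and a single fluorine atom in the fluoro member. Everything else in the two drawings is identical, apart from the arbitrary configuration drawn at C5 in the products (each ylide gives both enantiomers), so the rest of these notes covers both members at once.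

Each reactant is an ammonium ylide. N1 holds the formal positive charge and bears two methyl groups, the allylic carbon C9 and the carbanion carbon C5. C5 holds the formal negative charge and bears one hydrogen and C2, the carbonyl carbon of a methyl ester. The allyl part runs from C9 through C8 to the methylene end C7, with the double bond drawn between C7 and C8.

Bond changes: C7-C5 forms and C9-N1 breaks. In the same step, C7-C8 drops to a single bond and C8-C9 rises to a double bond.

Position of the changed group: C8 is the central carbon of the allyl part. It is neither of the atoms of the forming or the breaking bond, but it is bonded directly to C7, which gains a bond, and to C9, which loses one.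

Each product is a neutral tertiary amine with no formal charges. C5 is a stereocentre bearing the dimethylamino nitrogen N1, the ester carbon C2, one hydrogen and C7. C7 links C5 to C8, and C9 is a terminal methylene.

Which barrier is the lower is said only for gaps over 1.0 kcal/mol; the level B3LYP-D3(BJ)/def2-SVP and the gas phase apply to every barrier here; both members' barriers are counted from the reactant at its lowest located minimum; no structure is optimised anew for the other kind of energy: geometries and harmonic frequencies are those of B3LYP-D3(BJ)/def2-SVP; 298.15 K and 1 atm, ideal gas, are the conditions of the free energies.

In electronic energy the barrier is 8.4 kcal/mol for the trifluoromethyl member and 10.5 kcal/mol for the fluoro member; between the two lies a gap of 2.1 kcal/mol, the trifluoromethyl member being the lower.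

The trifluoromethyl member comes to a barrier of 7.3 kcal/mol in free energy, the fluoro member to one of 9.8 kcal/mol; between the two lies a gap of 2.5 kcal/mol, the trifluoromethyl member being the lower.

Between electronic energy and free energy the two barriers move by -1.1 kcal/mol (the trifluoromethyl member) and -0.7 kcal/mol (the fluoro member): the gap (the fluoro member's barrier less the trifluoromethyl member's) goes from +2.1 kcal/mol to +2.5 kcal/mol and so moves by 0.4 kcal/mol.

Over 30 counted pairs, made of 38 reactions of this class, a barrier's move has a median size of 0.7 kcal/mol, a gap's move one of 0.3 kcal/mol, and eight of ten gaps move by no more than 0.6 kcal/mol; taken over the 15 pairs whose gap is called in electronic energy: the same order in free energy in 13, the other order in none, too close to call in 2; this pair is one of those counted.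

Where a further pair of the class comes in, the gap in electronic energy stands for the gap in free energy, give or take 0.6 kcal/mol in eight cases of ten; a barrier by itself moves by 0.7 kcal/mol in the median, at least twice as far as a gap (0.3 kcal/mol); these numbers leave aside how near the harmonic treatment comes to the truth.

The gap of this pair moves by 0.4 kcal/mol, which lies within the 0.6 kcal/mol that covers eight cases of ten; the order of the two holds, with the trifluoromethyl member the lower in electronic energy as in free energy.

How often such an estimate holds was counted on some computed cases of the class; for further cases it may hold less often.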